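`C[N+:9]([C-:3](c1ccc([N+](=O)[O-])cc1)[CH:2]=[CH2:4])=[CH2:7]`

Both reactions share one skeleton and one change of bonds. A methyl group stands on N9, a methylene end C7 is doubly bonded to N9, and N9 is joined to C3, which carries a vinyl group running through C2 to its terminal carbon C4. The 4-nitrophenyl member runs as `C[N+:9]([C-:3](c1ccc([N+](=O)[O-])cc1)[CH:2]=[CH2:4])=[CH2:7]>>C[N:9]1[C:3](c2ccc([N+](=O)[O-])cc2)=[CH:2][CH2:4][CH2:7]1`, the trimethylsilyl member as `C[Si](C)(C)[C-:3]([CH:2]=[CH2:4])[N+:9](C)=[CH2:7]>>C[Si](C)(C)[C:3]1=[CH:2][CH2:4][CH2:7][N:9]1C`. In each, C7-C4 forms as the new bond. C3-C2 rises to a double bond, and N9-C7 and C2-C4 each drop to a single bond. Each product is a five-membered ring containing one nitrogen.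

The one change is the group on C3: a 4-nitrophenyl group in one reaction, a trimethylsilyl group in the other. C3 is separated from C4 by C2 and from C7 by N9, and so it stands one atom away from each end of the new bond. It is also an end of C3-C2. The comparison covers these two members and this one step. What does the exchange of the group do to the barrier? What does it do at the transition state, at the two atoms that are being joined? And where does each step end?

Energies are given in electronic energy at ωB97M-V/def2-TZVP//B3LYP-D3(BJ)/def2-SVP in the gas phase, unless something else is named, and a barrier is counted from the reactant at its lowest located minimum. The barrier comes up for answer at once: going from the trimethylsilyl member to the 4-nitrophenyl member raises the barrier in electronic energy above the reactant at its lowest located minimum at ωB97M-V/def2-TZVP//B3LYP-D3(BJ)/def2-SVP in the gas phase by 1.1 kcal/mol, from 8.5 kcal/mol to 9.6 kcal/mol.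

Now to the transition states themselves, and here by bond order is meant the Wiberg bond order in the IAO basis, by charge the IAO charge, at B3LYP-D3(BJ)/def2-SVP. On the position of the saddle point along the path, the transition state is early in both members. The bond to inspect next is C7-C4, the one new bond of the step. How far has it come in each member, and what charge stands on C4? The two members are about the same in the share of its change in bond order that C7-C4 has made and the charge on C4, all at the transition state.

C7 is the other end of the new bond and also an end of N9-C7. What does the calculation find on this atom? There, the charge on C7 at the transition state of the 4-nitrophenyl member, -0.22 e, is more positive than that at the transition state of the trimethylsilyl member, -0.25 e.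

The two products can be read off the drawn structures: each carries the varied group on a doubly bonded ring carbon next to N9. Where does each step end in energy? For the two ring closures, the reaction energy in electronic energy between the separate, relaxed molecules of the two sides at ωB97M-V/def2-TZVP//B3LYP-D3(BJ)/def2-SVP in the gas phase for the 4-nitrophenyl member, -45.5 kcal/mol, is higher than that for the trimethylsilyl member, -47.3 kcal/mol.

Another pair of barriers comes from the method that supplied the geometries, and the reader may set it beside the pair given at the start: the barrier in electronic energy above the reactant at its lowest located minimum at B3LYP-D3(BJ)/def2-SVP in the gas phase for the 4-nitrophenyl member, 11.5 kcal/mol, is higher than that for the trimethylsilyl member, 9.2 kcal/mol.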